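`CC[N:2]=[N+:1]=[N-:8].c1cncc(C[C:7]#[CH:5])c1>>CC[n:2]1[n:1][n:8][cH:5][c:7]1Cc1cccnc1`

`C[N:2]=[N+:1]=[N-:8].c1cncc(C[C:7]#[CH:5])c1>>C[n:2]1[n:1][n:8][cH:5][c:7]1Cc1cccnc1`

The two reactions drawn here belong to one class: read from left to right, each is a 1,3-dipolar cycloaddition of an azide to an alkyne.

What stays the same in both reactions is the alkyne partner, a pyridine ring that carries, at the carbon meta to the ring nitrogen, a methylene group joined to the triple bond C7-C5. C7 is the internal alkyne carbon, and C5 is the terminal one, bearing a hydrogen. The azide unit is common to both as well: N2 carries the alkyl group, N1 is the central nitrogen, and N8 is the terminal nitrogen. Two bonds form, N2-C7 and N8-C5, and in the drawing no bond breaks: N2-N1, N1-N8 and C7-C5 remain as bonds of the new ring. The one group that is changed is the group on N2, an ethyl group in the ethyl member and a methyl group in the methyl member. It stands directly on N2, an atom that acquires a new bond. Each product is a triazole, a ring of five atoms: N2, N1, N8, C5 and C7. In it N2 keeps its alkyl group, C7 keeps the methylene link to the pyridine ring, and C5 keeps its hydrogen.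

The numbers compared are barriers at B3LYP-D3(BJ)/def2-SVP in the gas phase; a barrier means, for both members, the height above the separated molecules; one set of geometries, from B3LYP-D3(BJ)/def2-SVP, serves both kinds of energy, and the harmonic frequencies come from there too; at 1.0 kcal/mol or less a gap counts as too close to call; the zero-point-corrected energy is the electronic energy plus the zero-point energy of the harmonic vibrations.

In electronic energy the barrier is 10.2 kcal/mol for the ethyl member and 12.0 kcal/mol for the methyl member; between the two lies a gap of 1.8 kcal/mol, the ethyl member being the lower.

The ethyl member's barrier stands at 11.1 kcal/mol and the methyl member's at 12.9 kcal/mol in the zero-point-corrected energy; the ethyl member's is the lower by 1.8 kcal/mol.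

The ethyl member's barrier moves by +0.9 kcal/mol from electronic energy to the zero-point-corrected energy, the methyl member's by +0.9 kcal/mol: taken as the methyl member's barrier less the ethyl member's, the gap is +1.8 kcal/mol before the change and after, no move to the tenth.

Over 420 counted pairs, made of 327 reactions of this class, the sizes of the moves have these medians: 0.7 kcal/mol for a barrier, 0.1 kcal/mol for a gap; for eight of ten gaps the move is 0.2 kcal/mol or less; of the 226 pairs whose gap is called in electronic energy, the order is kept in the zero-point-corrected energy by 208, turned round by none and too close to call for 18; this pair is among those counted.

With a further pair of the class in view, carry the gap over from electronic energy to the zero-point-corrected energy unchanged and allow 0.2 kcal/mol, which covers eight cases of ten; a single barrier is another matter: its median move, 0.7 kcal/mol, is at least twice the gap's, 0.1 kcal/mol; none of these numbers says how accurate the harmonic treatment is.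

This pair's own move of the gap, 0.0 kcal/mol, lies within the 0.2 kcal/mol of eight in ten; the pair's order holds: the ethyl member has the lower barrier in electronic energy and in the zero-point-corrected energy.

How often such an estimate holds was counted on some computed cases of the class; for further cases it may hold less often.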